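`C/[N+:4]([CH2-:6])=[CH:7]\[C:9](C)=O.Br[C:8]#[CH:2]`

How does the barrier change when the group on C7 is switched from acetyl to 4-fluorophenyl?

Begin with the drawings. The two partners that differ are `C/[N+:4]([CH2-:6])=[CH:7]\[C:9](C)=O` and `C/[N+:4]([CH2-:6])=[CH:7]\c1ccc(F)cc1`, and the partner they share is `Br[C:8]#[CH:2]`. In both, N4 carries a methyl group, the methylene end C6 and a double bond to C7. C7 bears the varied group: acetyl in one member, 4-fluorophenyl in the other. In the alkyne, C8 carries the bromine and C2 carries a hydrogen. Two bonds form, C7-C2 and C6-C8, so a five-membered ring closes through N4. The varied group sits directly on C7, an atom that gains a bond.

What would one expect from that? The forecaster reasoned that bromoacetylene would be a weak acceptor, and that the nitrogen partner would have to push charge into it. The forecaster expected the acetyl carbonyl to pull charge out of C7 and to make a poorer donor. It reasoned that this conjugation would be lost on the way to the transition state. The forecaster judged that an aryl ring would stabilize its partner more weakly. The forecaster concluded that the 4-fluorophenyl member should have the lower barrier, and it guessed a size for the gap.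

For the energies, the level is ωB97M-V/def2-TZVP//B3LYP-D3(BJ)/def2-SVP in the gas phase, the energies are given in electronic energy and a barrier is counted from the separated molecules, unless something else is named. The blind forecast that the 4-fluorophenyl member would have the lower barrier holds: the barrier in electronic energy above the separated molecules at ωB97M-V/def2-TZVP//B3LYP-D3(BJ)/def2-SVP in the gas phase for the acetyl member, 3.5 kcal/mol, is higher than that for the 4-fluorophenyl member, -2.2 kcal/mol. On the size of the gap, the blind forecast of 3.0 kcal/mol for the gap by which the 4-fluorophenyl member would lie below the other, both barriers taken in electronic energy above the separated molecules at ωB97M-V/def2-TZVP//B3LYP-D3(BJ)/def2-SVP in the gas phase, came out 2.7 kcal/mol too small. Going from acetyl to 4-fluorophenyl in the calculation, the barrier in electronic energy above the separated molecules at ωB97M-V/def2-TZVP//B3LYP-D3(BJ)/def2-SVP in the gas phase of the 4-fluorophenyl member lies 5.7 kcal/mol below that of the acetyl member.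

Now look at the transition states, one bond at a time. For talk of how far a bond has come, the bond orders are of Wiberg's kind, in the IAO basis, at B3LYP-D3(BJ)/def2-SVP. The varied group stands on C7. The next bond to ask about is C7-C2. Its distance comes out like this: C7-C2 at the transition state of the 4-fluorophenyl member, 2.64 Å, is longer than that bond at the transition state of the acetyl member, 2.59 Å. Its progress is the finding here: the share of its change in bond order that C7-C2 has made at the transition state of the acetyl member, 18%, and that at the transition state of the 4-fluorophenyl member, 13%, are about the same.

The other new bond is C6-C8, between the methylene end and the carbon bearing bromine. For this bond, the share of its change in bond order that C6-C8 has made at the transition state of the 4-fluorophenyl member, 15%, is smaller than that at the transition state of the acetyl member, 23%.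

Within each member, compare the two distances. For the acetyl case, C7-C2 at the transition state of the acetyl member, 2.59 Å, is longer than C6-C8, 2.37 Å. In the other case, C7-C2 at the transition state of the 4-fluorophenyl member, 2.64 Å, is longer than C6-C8, 2.56 Å. At the transition state of the 4-fluorophenyl member, C6-C8 and C7-C2 are about equally far along. Along the whole path, the transition state is early in both members.

At the end of the step, the ring stands closed in both members. In the calculation, the reaction energy in electronic energy between the separate, relaxed molecules of the two sides at ωB97M-V/def2-TZVP//B3LYP-D3(BJ)/def2-SVP in the gas phase for the acetyl member, -82.0 kcal/mol, is higher than that for the 4-fluorophenyl member, -96.7 kcal/mol.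

And the C6-C8 distance at the transition state, how does it go with the barrier?

In this pair the lower barrier in electronic energy above the separated molecules at ωB97M-V/def2-TZVP//B3LYP-D3(BJ)/def2-SVP in the gas phase goes with the longer C6-C8 distance at the transition state.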